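Start with what the forecaster had in front of it: the drawn structures, the bonds that change, the level and the medium. It saw no energy and no distance at the transition state. You get the same view, so here is the reaction as it was given: `CC(C)[C:1](=O)[NH:6][CH3:9]>>[NH:6]=[CH2:9].CC(C)[CH:1]=O`.

What can you read off that drawing? On the left stands an amide. C1 is the carbonyl carbon and carries the isopropyl group, N6 is the amide nitrogen, and C9 is the methyl carbon on that nitrogen. On the right stand an aldehyde and an imine. H9 has left C9 and sits on C1, so C9-H9 breaks and C1-H9 forms. N6-C1 breaks, and C9-N6 rises to a double bond. The reacting atoms C1, N6, C9 and H9 form a ring of four atoms at the transition state.

How high should the barrier be? The forecaster reasoned that the nitrogen lone pair strengthens the amide bond by delocalizing into the carbonyl group, and that this stabilization would be lost along the path. The forecaster argued that a hydrogen shifting across a four-membered ring would suffer poor overlap. It thought that the carbonyl carbon would be a poor hydride acceptor in this unassisted geometry. The forecaster judged that the isopropyl group would offer no electronic help and that nothing would assist the departing nitrogen. The forecaster guessed a figure for the barrier from these costs.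

And the look of the transition state? The forecaster assumed that the overall change would be strongly endothermic, and it inferred a late transition state resembling the products. The forecaster expected N6-C1 to be largely broken at that point, and it expected C9-H9 to be stretched with H9 already well detached. The forecaster guessed a figure for each of these two lengths.

Now turn to the calculation. The level is ωB97M-V/def2-TZVP//B3LYP-D3(BJ)/def2-SVP in the gas phase and the energies are given in electronic energy, unless something else is named; a barrier is counted from the minimum at the reactant end of the path. What does the whole change cost? The calculation gives a reaction energy of 37.7 kcal/mol in electronic energy between the minima at the two ends of the path at ωB97M-V/def2-TZVP//B3LYP-D3(BJ)/def2-SVP in the gas phase. What sits at the top of the path? The optimised structure has a single imaginary frequency of 1149i cm-1. How high is the climb to it? The step has a barrier in electronic energy above the minimum at the reactant end of the path at ωB97M-V/def2-TZVP//B3LYP-D3(BJ)/def2-SVP in the gas phase that comes to 93.2 kcal/mol. The blind forecast of 78.0 kcal/mol for the barrier in electronic energy above the minimum at the reactant end of the path at ωB97M-V/def2-TZVP//B3LYP-D3(BJ)/def2-SVP in the gas phase was 15.2 kcal/mol too low.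

Next, the distances, beginning with the bond that H9 leaves. Here you find C9-H9 at 1.10 Å at the reactant end of the path and C9-H9 at 1.61 Å at the transition state. The forecast of 1.40 Å for C9-H9 was 0.21 Å too short. The amide bond comes next, with N6-C1 at 1.37 Å at the reactant end of the path and N6-C1 at 1.75 Å at the transition state. The forecast of 2.00 Å for N6-C1 was 0.25 Å too long. The new bond shows C1-H9 at 1.32 Å and C1-H9 at 1.12 Å at the product end of the path.

What moves in the imaginary mode? C9-H9 makes up 52% of the stretching of the three forming and breaking bonds in the imaginary mode, C1-H9 makes up 44% of the stretching of the three forming and breaking bonds in the imaginary mode, and N6-C1 makes up 4% of the stretching of the three forming and breaking bonds in the imaginary mode.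

Where does the charge go? For that, and for the state of each bond, you need the definitions: the bond orders are of Wiberg's kind, in the IAO basis and the charges are IAO charges, at B3LYP-D3(BJ)/def2-SVP. Follow the migrating atom, where the calculation pairs H9 with a charge of 0.13 e at the reactant end of the path with H9 with a charge of 0.01 e at the transition state. The carbon it leaves shows C9 with a charge of -0.28 e at the reactant end of the path and C9 with a charge of -0.06 e at the transition state.

How do the bonds travel along the path? Along the path the bonds change in one stage, and along the path C9-H9 and C1-H9 change together. The optimised saddle point has a bond order of 0.54 for C1-H9 at the transition state, a bond order of 0.28 for C9-H9 and a bond order of 0.58 for N6-C1. The bond between C9 and N6 stands with a bond order of 1.36 for C9-N6. The calculation also reports a synchronicity of 0.92 at the transition state.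

So how far has each bond come? C1-H9 has made 59% of its change in bond order at the transition state; C9-H9 has made 70% of its change in bond order; N6-C1 has made 54% of its change in bond order. The three forming and breaking bonds have made 61% of their change in bond order on average. The blind forecast that the transition state would be late holds: the transition state is late.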